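Question: for the reaction `C[CH:9]=[N+:8]=[CH-:5].C[CH:3]=O>>C[C:3](=O)[CH:9](C)[N:8]=[CH2:5]`, follow the bond changes along the computed path and say where the transition state lies and how high the barrier is.

Three bonds carry the reaction as drawn. C5-H3 forms. C9-C3 forms. C3-H3 breaks. The first partner, `C[CH:9]=[N+:8]=[CH-:5]`, has a chain of three reacting atoms, C9, N8 and C5, with a formal positive charge on N8 and a formal negative charge on C5; C9 bears a methyl group. The second partner, `C[CH:3]=O`, is an aldehyde in which C3 holds the oxygen, a methyl group and H3. In the product, `C[C:3](=O)[CH:9](C)[N:8]=[CH2:5]`, the acetyl carbon C3 is attached to C9, and H3 has moved to C5, which is now a methylene end doubly bonded to N8. The reacting atoms C9, N8, C5, H3 and C3 close a ring of five atoms at the transition state.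

What remains open from the drawing alone? Where do the atoms stand at the start of the stretch in which the bonds change, and what is the energy there? Where on that stretch does the transition state come? How do the two bonds to H3 compare at that point? How high is the barrier, and where does the path end?

Two conventions are needed for the answer. As to bonding, by bond order is meant the Wiberg bond order in the IAO basis. As to energies, energies are given in electronic energy at B3LYP-D3(BJ)/def2-SVP in the gas phase, unless something else is named, and a barrier is counted from the complex of the two partners.

Start at the reactant end and look at the two contacts that are to become bonds, and at the aldehyde bond to H3. In the calculation, 3% into the stretch of the path in which the bonds change, the electronic energy at B3LYP-D3(BJ)/def2-SVP in the gas phase stands at 10.3 kcal/mol above the complex of the two partners; C5-H3 is 2.06 Å long (bond order 0.05), C9-C3 is 2.49 Å long (0.07), C3-H3 is 1.11 Å long (0.87).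

Next comes the top of the profile. On its location, the transition state comes at 49% of the stretch of the path in which the bonds change. The hydrogen H3 sits there between its old carbon and its new one, and C5-H3 and C3-H3 are about equally far along at the transition state. On the whole set of bond changes, judged by how far the bond changes have come, the transition state is early. As to the number of stages, the path has a single stage.

The midpoints of the three changes can be placed on the same scale. C9-C3 reaches half of its change at 55% of the stretch of the path in which the bonds change. C5-H3 reaches half of its change at 56% of that stretch, and C3-H3 reaches half of its change at 56% of that stretch.

Now the height of the climb. The optimised saddle point corresponds to a barrier in electronic energy above the complex of the two partners at B3LYP-D3(BJ)/def2-SVP in the gas phase that comes to 24.2 kcal/mol. A single-point energy on the same geometries yields a barrier in electronic energy above the complex of the two partners at ωB97M-V/def2-TZVP//B3LYP-D3(BJ)/def2-SVP in the gas phase that comes to 27.5 kcal/mol.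

Finally, look at the product end, at the same three atom pairs, with the former H3 now on C5 and the acetyl carbon on C9. Here 98% into the stretch of the path in which the bonds change, the electronic energy at B3LYP-D3(BJ)/def2-SVP in the gas phase stands at 26.7 kcal/mol below the complex of the two partners; C5-H3 is 1.10 Å long (bond order 0.91), C9-C3 is 1.80 Å long (0.82), C3-H3 is 2.14 Å long (0.02).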